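`C[N-:5][N+:3]#[C:4]C(F)(F)F.FC[C:8]#[CH:2]>>C[n:5]1[n:3][c:4](C(F)(F)F)[c:8](CF)[cH:2]1`

`CC[C:4]#[N+:3][N-:5]C.FC[C:8]#[CH:2]>>CC[c:4]1[n:3][n:5](C)[cH:2][c:8]1CF`

The two reactions drawn here belong to one class: read from left to right, each is a 1,3-dipolar cycloaddition of a nitrile imine to an alkyne.

In the trifluoromethyl member and the ethyl member alike, the alkyne partner is the same molecule: a terminal alkyne whose triple bond joins C2, which carries hydrogen, to C8, which carries a fluoromethyl group. The other partner in each member is a nitrile imine, a chain of three atoms, C4, N3 and N5, with a triple bond between C4 and N3, a formal positive charge on N3, and a formal negative charge on N5, which also carries a methyl group. Two bonds form in each reaction: C4-C8 joins the end carbon of the nitrile imine to the substituted alkyne carbon, and N5-C2 joins the methylated nitrogen to the terminal alkyne carbon. No bond breaks; C4-N3 and C8-C2, triple as drawn, remain as bonds of the new ring. The one group that changes stands on C4: a trifluoromethyl group in the trifluoromethyl member, an ethyl group in the ethyl member. C4 is an atom that gains a bond, so the group sits directly on a reacting atom. Each product is a pyrazole, a ring of five atoms in the sequence N5, N3, C4, C8, C2, with the methyl group on N5, the fluoromethyl group on C8 and hydrogen on C2.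

Either member's barrier starts from the separated molecules; every barrier below is an electronic energy in the gas phase; both levels use one set of geometries, optimised at B3LYP-D3(BJ)/def2-SVP; two barriers that lie 1.0 kcal/mol or less apart count as too close to call.

The trifluoromethyl member's barrier stands at 8.0 kcal/mol and the ethyl member's at 6.3 kcal/mol at M06-2X/def2-TZVP: the two lie 1.7 kcal/mol apart, and the ethyl member has the lower barrier.

At ωB97M-V/def2-TZVP one finds a barrier of 6.5 kcal/mol for the trifluoromethyl member and of 5.0 kcal/mol for the ethyl member: the two lie 1.5 kcal/mol apart, and the ethyl member has the lower barrier.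

The trifluoromethyl member's barrier moves by -1.5 kcal/mol from M06-2X/def2-TZVP to ωB97M-V/def2-TZVP, the ethyl member's by -1.3 kcal/mol; the ethyl member's barrier less the trifluoromethyl member's makes a gap of -1.7 kcal/mol before the change and of -1.5 kcal/mol after, a move of 0.2 kcal/mol.

Among 209 counted pairs that 212 reactions of the class form, barriers move by 1.5 kcal/mol in the median, gaps by 0.2 kcal/mol, each taken without its sign; in eight of ten pairs the gap moves by 0.4 kcal/mol at most; of the 122 pairs with a called gap at M06-2X/def2-TZVP the order is the same at ωB97M-V/def2-TZVP for 111, the other way round for none and too close to call for 11; the class's count takes in this pair too.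

For a further pair of this class, take the gap at M06-2X/def2-TZVP as the estimate of the gap at ωB97M-V/def2-TZVP, usually to within 0.4 kcal/mol; against a gap's 0.2 kcal/mol, a barrier's own median move is 1.5 kcal/mol: twice as much or more; none of these numbers says how accurate either level is.

This pair's gap moves by 0.2 kcal/mol, within the allowance of 0.4 kcal/mol; the pair's order holds: the ethyl member has the lower barrier at M06-2X/def2-TZVP and at ωB97M-V/def2-TZVP.

How often such an estimate holds was counted on some computed cases of the class; for further cases it may hold less often.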